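Student: When somebody quotes the barrier of this cycloaddition, which number do they mean?

Start with the bonds, and the numbers will find their places. The diene `Cl[C:1]([CH:9]=[CH2:4])=[CH2:6]` meets the nitroalkene `C/[CH:7]=[CH:3]/[N+](=O)[O-]`. C4-C7 forms and C6-C3 forms. C4-C9 drops to a single bond, C1-C6 drops to a single bond, and C7-C3 drops to a single bond. C9-C1 rises to a double bond. The chlorine stays on C1, the nitro group on C3 and the methyl group on C7, and what comes out is the cyclohexene `C[C@@H:7]1[CH2:4][CH:9]=[C:1](Cl)[CH2:6][C@H:3]1[N+](=O)[O-]`. At the transition state the reacting atoms form a ring of six, and the shape is exo.

All of that belongs to one saddle point. How high does it lie? That question needs a convention, and here it is: barriers are counted from the separated molecules; unless something else is named they are given in electronic energy, in the gas phase, at ωB97M-V/def2-TZVP//B3LYP-D3(BJ)/def2-SVP. With this settled, the calculation finds a barrier of 18.0 kcal/mol in electronic energy above the separated molecules at ωB97M-V/def2-TZVP//B3LYP-D3(BJ)/def2-SVP in the gas phase.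

Now the starting point of the count. There are two partners here, and the count can begin at another place. What does the same saddle point look like from there? The climb then comes out as a barrier of 22.2 kcal/mol in electronic energy above the complex of the two partners at ωB97M-V/def2-TZVP//B3LYP-D3(BJ)/def2-SVP in the gas phase. Both figures describe the same structure, each against its own zero.

Next, the level of theory. The geometries are kept and only the energy is evaluated anew. What does each level make of them? Side by side, on the geometries optimised at B3LYP-D3(BJ)/def2-SVP, the saddle point's and those of the minima on both sides, the barrier in electronic energy above the separated molecules in the gas phase comes to 11.2 kcal/mol at B3LYP-D3(BJ)/def2-SVP, 15.2 kcal/mol at B3LYP-D3(BJ)/def2-TZVP, 16.8 kcal/mol at M06-2X/def2-TZVP, 9.6 kcal/mol at PBE0-D3(BJ)/def2-SVP and 18.0 kcal/mol at ωB97M-V/def2-TZVP. Each of these can also be read as a shift against the level at which the geometries were optimised. With the basis set alone exchanged, in electronic energy in the gas phase, the change from B3LYP-D3(BJ)/def2-SVP to B3LYP-D3(BJ)/def2-TZVP//B3LYP-D3(BJ)/def2-SVP raises the barrier, counted from the separated molecules, by 4.1 kcal/mol. With another functional as well, in electronic energy in the gas phase, the change from B3LYP-D3(BJ)/def2-SVP to M06-2X/def2-TZVP//B3LYP-D3(BJ)/def2-SVP raises the barrier, counted from the separated molecules, by 5.7 kcal/mol. In the remaining case, in electronic energy in the gas phase, the change from B3LYP-D3(BJ)/def2-SVP to PBE0-D3(BJ)/def2-SVP//B3LYP-D3(BJ)/def2-SVP lowers the barrier, counted from the separated molecules, by 1.6 kcal/mol.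

One point is left, and it takes us back to the two zeros, this time at the geometry's own level. How distant are they from each other there? In the computed energies, counted from the complex of the two partners the barrier in electronic energy at B3LYP-D3(BJ)/def2-SVP in the gas phase is 6.1 kcal/mol higher than counted from the separated molecules. The depth of the complex is no sharp number here: in a double-zeta basis close partners borrow each other's basis functions, and that lowers both the complex and the transition state by a few kcal/mol against the separated molecules.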